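`C[CH:2]=[C:4]=O.CC(C)(C)OC[CH:1]=[O:7]`

Two new bonds have to be made, C2-C1 and C4-O7, in the reaction `C[CH:2]=[C:4]=O.CC(C)(C)OC[CH:1]=[O:7]>>CC(C)(C)OC[C@@H:1]1[C@H:2](C)[C:4](=O)[O:7]1`. As drawn, from left to right, this step is a [2+2] cycloaddition of a ketene with a carbonyl compound to a beta-lactone. The ketene partner `C[CH:2]=[C:4]=O` is methylketene, a linear-drawn chain in which C2 is double-bonded to C4 and C4 is double-bonded to an oxygen atom. C2 carries a methyl group and one hydrogen. C4 carries no hydrogen, and its two neighbours are C2 and that oxygen, which bears no label and has no bond on the list of changes. The carbonyl partner `CC(C)(C)OC[CH:1]=[O:7]` is an aldehyde, tert-butoxyacetaldehyde. C1 is its aldehyde carbon, bonded to one hydrogen, to a methylene group and, by a double bond, to O7. The methylene group leads through an ether oxygen to a tert-butyl group, and none of the atoms in this side chain has a bond that changes. O7 has C1 as its single neighbour.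

Each molecule brings one double bond to the reaction: C2-C4 from the ketene and C1-O7 from the aldehyde. The two carbons C2 and C1 become joined, so C2-C1 forms as a new carbon-carbon bond. The ketene carbon C4 and the aldehyde oxygen O7 become joined, so C4-O7 forms as a new carbon-oxygen bond. C2-C4 drops to a single bond, and C1-O7 drops to a single bond. Both atom pairs stay connected, so neither of these bonds breaks. In the product `CC(C)(C)OC[C@@H:1]1[C@H:2](C)[C:4](=O)[O:7]1`, C1, C2, C4 and O7 make up a new four-membered ring. C4 bears the former ketene oxygen as a carbonyl oxygen outside the ring, C2 bears the methyl group and a hydrogen, and C1 bears a hydrogen and the tert-butoxymethyl side chain. C1 and C2 are drawn as stereocentres, each with a defined configuration.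

Both barriers count from the separated molecules, at B3LYP-D3(BJ)/def2-SVP, with geometries and harmonic frequencies of that level, as ideal gases at 298.15 K and 1 atm each; in this class two molecules meet at the saddle point. From electronic to Gibbs free energy a barrier adds three changes: zero-point energy, thermal enthalpy, and entropy times minus the temperature. In electronic energy 18.3 kcal/mol, in free energy 32.5 kcal/mol: this reaction's correction comes to +14.2 kcal/mol. The entropy term alone comes to +13.3 kcal/mol: at the saddle point two molecules move as one unit, and free motion has turned into vibration. Over 380 counted reactions of the class: a median of +14.2 kcal/mol, +13.6 kcal/mol to +15.1 kcal/mol for four in five; here it lies inside that range. Among these reactions a correction of +14.2 kcal/mol brought the electronic barrier to the one in free energy, within a margin of 0.9 kcal/mol, in at least four cases in five. Here: 18.3 kcal/mol plus 14.2 kcal/mol makes 32.5 kcal/mol, against 32.5 kcal/mol computed: 0.0 kcal/mol apart, inside the margin.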